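Take the reactant first, class, and look at what sits on its ring: `O=[c:2]1[o:6][n:8][c:4](-[c:7]2ccc(-c3ccc(F)cc3)s2)[o:3]1`. You have a five-membered ring of C2, O6, N8, C4 and O3. C2 carries an exocyclic oxygen as a carbonyl group. O6 links C2 to N8, and N8 is doubly bonded to C4. C4 carries a thiophene ring through its carbon C7, and that thiophene bears a fluorophenyl group at its other carbon next to sulfur. Here is the whole reaction as drawn: `O=[c:2]1[o:6][n:8][c:4](-[c:7]2ccc(-c3ccc(F)cc3)s2)[o:3]1>>O=[C:2]=[O:6].Fc1ccc(-c2cc[c:7]([N:8]=[C:4]=[O:3])s2)cc1`. The step drawn here, read from left to right, is a loss of carbon dioxide from a dioxazolone to an isocyanate (the Lossen type).

Now compare the two sides. On the right, C7 is bonded to N8, N8 to C4, and C4 to O3, while C2 and O6 stand in carbon dioxide. So C7-N8 forms, and C7-C4, N8-O6 and C2-O3 break.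

What would you predict from the structures alone? The forecaster reasoned that the weak N8-O6 bond should be the first to fail. It reasoned that loosening N8-O6 and C2-O3 would draw C7 across from C4. The forecaster expected C7-C4 to break behind N8-O6. The forecaster pictured a path in two stages: ring opening would come first and the shift of C7 would complete in a second stage. The forecaster judged that the transition state would stand midway between the two ends. It reasoned that donation from the thienyl ring into the nitrogen should lower the barrier.

Now to the calculation. The level is B3LYP-D3(BJ)/def2-SVP in the gas phase, the energies are given in electronic energy and a barrier is counted from the minimum at the reactant end of the path, unless something else is named. The bond orders are of Wiberg's kind, in the IAO basis.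

Where does the transition state lie? The transition state comes at 32% of the stretch of the path in which the bonds change. Turn now to N8-O6 and C2-O3 at that point, and set C7-N8 and C7-C4 beside them. 32% of the way along the stretch of the path in which the bonds change, the electronic energy at B3LYP-D3(BJ)/def2-SVP in the gas phase lies 39.6 kcal/mol above the minimum at the reactant end of the path; C7-N8 measures 2.11 Å (bond order 0.21), C7-C4 measures 1.50 Å (0.91), N8-O6 measures 1.95 Å (0.34), C2-O3 measures 2.02 Å (0.26).

How high is the climb? For this step the calculation gives a barrier of 43.4 kcal/mol at ωB97M-V/def2-TZVP//B3LYP-D3(BJ)/def2-SVP in the gas phase, in electronic energy, above the minimum at the reactant end of the path. Beside it stands a barrier of 39.6 kcal/mol at B3LYP-D3(BJ)/def2-SVP in the gas phase, in electronic energy, above the minimum at the reactant end of the path. The blind forecast of 31.0 kcal/mol for the barrier in electronic energy above the minimum at the reactant end of the path at B3LYP-D3(BJ)/def2-SVP in the gas phase came out 8.6 kcal/mol too low.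

And the position of that saddle point? The blind forecast that the transition state would be central holds: at the transition state the four forming and breaking bonds stand, on average, at 44% of their change in bond order; under 40% counts as early and over 60% as late, so it is central; the per cent of the stretch measures something else, the place on the way.

Do the bonds change together or one after the other? The blind forecast that N8-O6 would change before C7-C4 along the path holds: along the path N8-O6 changes before C7-C4. Where does C2-O3 stand? Along the path C7-C4 lags behind C2-O3. And C7-N8? Along the path C7-N8 lags behind N8-O6. The blind forecast that the path would run in two stages does not hold: the path has a single stage.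

Now move on along the path, and keep your eye on C7 with its two bonds, C7-N8 and C7-C4. 98% of the way along the stretch of the path in which the bonds change, the electronic energy at B3LYP-D3(BJ)/def2-SVP in the gas phase lies 13.9 kcal/mol below the minimum at the reactant end of the path; C7-N8 measures 1.43 Å (bond order 0.96), C7-C4 measures 2.04 Å (0.09), N8-O6 measures 2.75 Å (0.00), C2-O3 measures 2.57 Å (0.01). From the point at 98% of that stretch the energy has 28.8 kcal/mol yet to fall to the minimum at the product end of the path. The step as a whole has a -42.7 kcal/mol reaction energy at B3LYP-D3(BJ)/def2-SVP in the gas phase, in electronic energy, between the minima at the two ends of the path.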